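`C[CH2:6][S:9][S@:5](C1CC1)=[O:2]`

What does swapping the cyclopropyl group on S5 for a 4-pyridyl group do to this reaction?

The single change is the group on S5: `C[CH2:6][S:9][S@@:5](=[O:2])C1CC1` carries a cyclopropyl group there, and `C[CH2:6][S:9][S@:5](=[O:2])c1ccncc1` carries a 4-pyridyl group. Everything else in the two molecules is alike, the ethyl group on S9 and the oxygen O2 on S5 included.

Let us read the cyclopropyl reaction as drawn, from left to right: `C[CH2:6][S:9][S@:5](C1CC1)=[O:2]>>C[CH:6]=[S:9].C1CC1[S:5][OH:2]`. The hydrogen H6 moves from C6 to O2. H6-C6 breaks, H6-O2 forms, and S9-S5 breaks. C6-S9 rises to a double bond, and S5-O2 drops to a single bond. One molecule splits into two, and `CC=S` comes off in both members. The other product keeps the varied group: `OSC1CC1` in one member and `OSc1ccncc1` in the other. The reacting atoms form a ring of five atoms at the transition state.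

Now place the change. The varied group sits directly on S5, an atom that loses its bond to S9. That leaves several open questions. How high is the barrier in each member? How far has each bond come at the transition state? Where does the step end?

Take the barrier to begin with, and fix the convention: unless the sentence names something else, read every energy as electronic energy at ωB97M-V/def2-TZVP on geometries from B3LYP-D3(BJ)/def2-SVP in the gas phase and every barrier as measured from the reactant at its lowest located minimum. In the calculation, from the cyclopropyl member to the 4-pyridyl member the barrier in electronic energy above the reactant at its lowest located minimum at ωB97M-V/def2-TZVP//B3LYP-D3(BJ)/def2-SVP in the gas phase goes down by 2.5 kcal/mol, from 31.4 kcal/mol to 28.9 kcal/mol.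

Next, look inside each transition state. To speak of how far a bond has come, we need a scale: bond orders are Wiberg bond orders in the IAO basis, at B3LYP-D3(BJ)/def2-SVP. Start with S9-S5, the bond on the atom that carries the varied group. Then take H6-C6 and H6-O2, the two bonds at the moving hydrogen. How far has each come in the two members, and how evenly do they change? The two members are about the same in the mean share of their change in bond order that the three forming and breaking bonds have made, the share of its change in bond order that H6-O2 has made, the share of its change in bond order that H6-C6 has made, the share of its change in bond order that S9-S5 has made and the synchronicity, all at the transition state.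

Now each member's own bonds, one member at a time. Here H6-C6 and H6-O2 are about equally far along at the transition state of the cyclopropyl member. Beside that, H6-O2, H6-C6 and S9-S5 are about equally far along at the transition state of the 4-pyridyl member.

Where does each saddle point sit between the reactant and the products? The transition state is central in both members.

Then comes the end of the step, with the two products apart. For that end, the calculation has it that the reaction energy in electronic energy between the separate, relaxed molecules of the two sides at ωB97M-V/def2-TZVP//B3LYP-D3(BJ)/def2-SVP in the gas phase for the cyclopropyl member, 21.8 kcal/mol, is higher than that for the 4-pyridyl member, 18.4 kcal/mol.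

Finally, the computed barriers can be set side by side once again: the barrier in electronic energy above the reactant at its lowest located minimum at B3LYP-D3(BJ)/def2-SVP in the gas phase for the 4-pyridyl member, 17.0 kcal/mol, is lower than that for the cyclopropyl member, 18.7 kcal/mol.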